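Start with what sits on the ring of `CO[C@H:1]1[C:7](=O)[CH:2]=[C:5]1c1ccc(Cl)cc1`: a methoxy group on C1, a chlorophenyl group on C5, a carbonyl group at C7 and a hydrogen on C2. The four ring atoms are C1, C7, C2 and C5. As drawn, the step reads `CO[C@H:1]1[C:7](=O)[CH:2]=[C:5]1c1ccc(Cl)cc1>>CO/[CH:1]=[C:5](\c1ccc(Cl)cc1)[CH:2]=[C:7]=O`.

As drawn, from left to right, this step is an electrocyclic ring opening of a cyclobutenone to a vinylketene.

What has to be known before anything else? Which bonds change. C7-C1 breaks, C7-C2 and C5-C1 each rise to a double bond, and C2-C5 drops to a single bond.

How high should the climb be? The forecaster reasoned that the methoxy group on C1 would rotate outward and push electron density into the developing conjugated system. It reasoned that the chlorophenyl group on C5 would add conjugation already at the transition state. The forecaster concluded that both groups would lower the barrier.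

And where should the step end? The forecaster argued that opening the four-membered ring would drive the reaction. It thought that the change from a ketone to a higher-energy ketene would offset that gain. The forecaster concluded that these effects would nearly cancel and that the extended conjugation would leave the product slightly below the reactant.

Which number deserves the name of barrier? The convention has to be fixed before a sceptic can judge one: the level is ωB97M-V/def2-TZVP//B3LYP-D3(BJ)/def2-SVP in the gas phase and the energies are given in electronic energy, unless something else is named; a barrier is counted from the reactant at its lowest located minimum. On those terms the calculation arrives at a barrier in electronic energy above the reactant at its lowest located minimum at ωB97M-V/def2-TZVP//B3LYP-D3(BJ)/def2-SVP in the gas phase that comes to 25.6 kcal/mol. As for the height of the climb, the blind forecast of 26.0 kcal/mol for the barrier in electronic energy above the reactant at its lowest located minimum at ωB97M-V/def2-TZVP//B3LYP-D3(BJ)/def2-SVP in the gas phase lies 0.4 kcal/mol over the calculated value and counts as a hit.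

Is the bare electronic energy the right quantity to quote? The first correction brings a barrier in electronic energy with zero-point energy above the reactant at its lowest located minimum at ωB97M-V/def2-TZVP//B3LYP-D3(BJ)/def2-SVP in the gas phase that comes to 23.9 kcal/mol. Next in line stands a barrier in enthalpy above the reactant at its lowest located minimum at ωB97M-V/def2-TZVP//B3LYP-D3(BJ)/def2-SVP in the gas phase that comes to 24.0 kcal/mol. The free energy of activation is the free-energy gap between the saddle point and the reactant, the quantity that enters a rate expression. For that quantity the calculation has a barrier in free energy (harmonic, 1 atm) above the reactant at its lowest located minimum at ωB97M-V/def2-TZVP//B3LYP-D3(BJ)/def2-SVP in the gas phase that comes to 23.6 kcal/mol.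

What about the treatment of the low modes? A sceptic asking this meets a barrier in free energy (low modes after Grimme, 1 atm) above the reactant at its lowest located minimum at ωB97M-V/def2-TZVP//B3LYP-D3(BJ)/def2-SVP in the gas phase that comes to 23.7 kcal/mol. And the standard state? Here the two treatments offer a barrier in free energy (harmonic, 1 M) above the reactant at its lowest located minimum at ωB97M-V/def2-TZVP//B3LYP-D3(BJ)/def2-SVP in the gas phase that comes to 23.6 kcal/mol and a barrier in free energy (low modes after Grimme, 1 M) above the reactant at its lowest located minimum at ωB97M-V/def2-TZVP//B3LYP-D3(BJ)/def2-SVP in the gas phase that comes to 23.7 kcal/mol.

From where is the count made? The minimum at the reactant end of the path is a starting point of its own, and from it the calculation reaches a barrier in electronic energy above the minimum at the reactant end of the path at ωB97M-V/def2-TZVP//B3LYP-D3(BJ)/def2-SVP in the gas phase that comes to 25.6 kcal/mol.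

Where does the step lead? The path ends with a 1.4 kcal/mol reaction energy in electronic energy between the minima at the two ends of the path at ωB97M-V/def2-TZVP//B3LYP-D3(BJ)/def2-SVP in the gas phase. The relaxed molecules show a 1.5 kcal/mol reaction energy in electronic energy between the separate, relaxed molecules of the two sides at ωB97M-V/def2-TZVP//B3LYP-D3(BJ)/def2-SVP in the gas phase. The geometry method has a -0.6 kcal/mol reaction energy in electronic energy between the minima at the two ends of the path at B3LYP-D3(BJ)/def2-SVP in the gas phase. The blind forecast of -1.0 kcal/mol for the reaction energy in electronic energy between the separate, relaxed molecules of the two sides at ωB97M-V/def2-TZVP//B3LYP-D3(BJ)/def2-SVP in the gas phase lies 2.5 kcal/mol under the calculated value. At this level the product thus ends higher than the forecaster guessed, though the reaction energy is too near zero for its sign to be certain.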